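In `N#CC[C:6](=[O:7])[CH:8]=[C:9]=[O:5].FC(F)(F)/[N:2]=[CH:10]/c1ccccc1>>N#CC[C:6]1=[CH:8][C:9](=[O:5])[N:2](C(F)(F)F)[C@@H:10](c2ccccc2)[O:7]1`, two bonds have to be made, O7-C10 and C9-N2, and no atom leaves its partner. As drawn, from left to right, this step is a [4+2] cycloaddition of an alpha-oxoketene with an imine to a 2,3-dihydro-1,3-oxazin-4-one.

One reactant, `N#CC[C:6](=[O:7])[CH:8]=[C:9]=[O:5]`, is an open chain. A cyano group stands at one end, on a methylene carbon, and that methylene carbon is attached to the ketone carbon C6, whose carbonyl oxygen is O7. C6 is bonded to C8, a carbon with one hydrogen, and C8 is joined by a double bond to the ketene carbon C9, which carries O5 by a second double bond. The other reactant, the imine `FC(F)(F)/[N:2]=[CH:10]/c1ccccc1`, has a double bond between N2 and C10. N2 bears a trifluoromethyl group, and C10 bears one hydrogen and a phenyl ring. The product side holds one molecule, `N#CC[C:6]1=[CH:8][C:9](=[O:5])[N:2](C(F)(F)F)[C@@H:10](c2ccccc2)[O:7]1`, with a ring of six atoms: C6, C8, C9, N2, C10 and O7. In it O7 links C6 to C10, and N2 links C10 to C9. C10-N2 drops to a single bond. O7-C6 drops to a single bond. C8-C9 drops to a single bond, and C6-C8 rises to a double bond. C9 is now an amide carbonyl carbon, attached to N2, O5 and C8. N2 has three carbon neighbours: C9, C10 and the trifluoromethyl carbon. C10 is a stereocentre as drawn, with O7, N2, the phenyl ring and one hydrogen around it. C6 is a ring alkene carbon that bears O7 and the cyanomethyl side chain.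

A reaction energy is the difference between the separate, relaxed molecules of the two sides; the energies are electronic, in the gas phase; the geometries come from B3LYP-D3(BJ)/def2-SVP and stay the same at both levels. For this step the calculation gives a reaction energy of -30.4 kcal/mol at B3LYP-D3(BJ)/def2-SVP and of -19.7 kcal/mol at B3LYP-D3(BJ)/def2-TZVP; that is a shift of +10.7 kcal/mol. Within the class, over 40 counted steps, the median shift is +11.1 kcal/mol, with eight of ten between +8.6 kcal/mol and +12.3 kcal/mol; this step is among those counted and lies inside that span. Given a further step of the class, add 11.1 kcal/mol to the value at B3LYP-D3(BJ)/def2-SVP, and the result estimates its reaction energy at B3LYP-D3(BJ)/def2-TZVP, usually to within 2.5 kcal/mol, that span's farthest reach from its median; what the margin covers is the shift's spread among the counted steps, not the error of either level. Applied to this step, the rule turns -30.4 kcal/mol into -19.3 kcal/mol (plus 11.1 kcal/mol); at B3LYP-D3(BJ)/def2-TZVP the calculation gives -19.7 kcal/mol; 0.4 kcal/mol apart, inside the margin.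

How often such an estimate holds was counted on some computed cases of the class; for further cases it may hold less often.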